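`C[C@H:2]([C:1](C(F)(F)F)=[O:6])[Si:3](C)(C)C>>C/[CH:2]=[C:1](\C(F)(F)F)[O:6][Si:3](C)(C)C`

`C[C@H:2]([C:1](CC#N)=[O:6])[Si:3](C)(C)C>>C/[CH:2]=[C:1](\CC#N)[O:6][Si:3](C)(C)C`

One class holds both reactions shown: taken from left to right as drawn, either one is a 1,3-shift of a silyl group from carbon to oxygen.

The trifluoromethyl member and the cyanomethyl member differ in one thing: the group on C1, a trifluoromethyl group in the first, a cyanomethyl group in the second. Left-hand side of each reaction: a ketone. C1 carries the carbonyl oxygen O6 and the varied group, and its other neighbour, C2, bears a methyl group, a hydrogen and the trimethylsilyl group, attached through Si3. Right-hand side of each: a silyl enol ether, with the trimethylsilyl group on O6 and a double bond between C2 and C1. Bond changes, the same in both members: Si3-O6 forms. Si3-C2 breaks. C2-C1 rises to a double bond. C1-O6 drops to a single bond. C2 is a stereocentre on the left-hand side and an alkene carbon on the right-hand side. The varied group sits on C1, an atom whose bonds change, on both sides of each reaction. In the trifluoromethyl member the atom attached to C1 is the carbon bearing the three fluorines. In the cyanomethyl member it is a methylene carbon, and the cyano group is attached to that carbon, with the methylene between it and C1.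

Reactants and products keep their gas-phase structures, and the solvent model is applied to these in a single-point calculation; the reaction energies compared are electronic ones, from the single level B3LYP-D3(BJ)/def2-SVP; right-hand side less left-hand side, taken between the reactant and the product, each at its lowest located minimum: that is either member's reaction energy; two reaction energies within 1.0 kcal/mol of each other are too close to call; otherwise the more negative one is named as the lower. The trifluoromethyl member's reaction energy in the gas phase amounts to -11.6 kcal/mol, the cyanomethyl member's to -9.4 kcal/mol; the two differ by 2.2 kcal/mol, with the trifluoromethyl member the lower. Taken in a conductor-like polarizable continuum model of toluene, the reaction energy is -10.9 kcal/mol in the trifluoromethyl member's case and -8.6 kcal/mol in the cyanomethyl member's; the two differ by 2.3 kcal/mol, with the trifluoromethyl member the lower. Subtracting the trifluoromethyl member's reaction energy from the cyanomethyl member's gives the energy of a formal exchange: the cyanomethyl member's reaction forwards, the trifluoromethyl member's backwards. As the medium changes, the trifluoromethyl member's reaction energy shifts by +0.7 kcal/mol, the cyanomethyl member's by +0.8 kcal/mol: the difference goes from +2.2 kcal/mol to +2.3 kcal/mol, a change of 0.1 kcal/mol. Within the class (196 counted pairs from 185 reactions), a reaction energy shifts by 1.0 kcal/mol in the median, a difference by 0.2 kcal/mol (sizes only); eight in ten differences change by 0.4 kcal/mol at most; ranking is possible in the gas phase for 145 pairs: in the conductor-like model of toluene the ranking comes out the same in 143, opposite in none, too close to call in 2; this pair is part of that count. On a further pair from this class, carry the difference in the gas phase over unchanged; eight times out of ten the difference in the conductor-like model of toluene lies within 0.4 kcal/mol of that; the lower member stays the lower in 143 of 145 pairs that can be ranked; the 0.2 kcal/mol of a difference compares with 1.0 kcal/mol for a reaction energy on its own: at least double; the accuracy of the continuum model is not what these counts test. This pair's own difference changes by 0.1 kcal/mol between the two settings, within the rule's 0.4 kcal/mol; the trifluoromethyl member stays the lower member, in the gas phase and in the conductor-like model of toluene.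

How often such an estimate holds was counted on some computed cases of the class; for further cases it may hold less often.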